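`C[Se@@:5](=[O:7])[C@H:8]1CC[CH2:3]1`

Se5 carries a methyl group, a doubly bonded oxygen, O7, and the ring carbon C8 in the reaction `C[Se@@:5](=[O:7])[C@H:8]1CC[CH2:3]1>>C[Se:5][OH:7].C1C[CH:3]=[CH:8]1`. As drawn, from left to right, this step is a selenoxide syn elimination.

What does the carbon skeleton of the reactant look like? Its ring has four members: C8, two methylene groups and C3. C8 bears one hydrogen besides Se5, and its ring neighbour C3 bears two hydrogens, one of them H3.

Which bonds change? H3 passes from C3 to O7: the H3-O7 bond forms and the H3-C3 bond breaks. The C8-Se5 bond breaks as well, Se5-O7 drops to a single bond, and C3-C8 rises to a double bond.

What comes out? Two molecules: `C[Se:5][OH:7]`, where Se5 bears a hydroxyl group made up of O7 and the former H3, and cyclobutene, `C1=CCC1`.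

A solvent model enters by single points alone, on the geometries optimised in the gas phase; barriers are told in electronic energy, at B3LYP-D3(BJ)/def2-SVP; every barrier is taken from the reactant at its lowest located minimum.

This step's barrier is 22.4 kcal/mol in the gas phase and 24.0 kcal/mol in a conductor-like polarizable continuum model of toluene; that makes a shift of +1.6 kcal/mol.

Looking at all 134 counted steps of this class, a median shift of +1.1 kcal/mol is found, and a span of +0.4 kcal/mol to +1.5 kcal/mol for eight of ten; this step belongs to those counted and lies above that span.

Should a further step of the class come up, add 1.1 kcal/mol to the value in the gas phase, and the result estimates that step's barrier in the conductor-like model of toluene; that estimate has a margin of 0.7 kcal/mol, the span's greatest distance from the median; no error of a continuum model is in that margin, only the spread of the shift; at 0.7 kcal/mol the margin is over half of the median's 1.1 kcal/mol: the rule says which way the barrier shifts rather than how far.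

On the present step 22.4 kcal/mol plus 1.1 kcal/mol comes out at 23.5 kcal/mol; the calculation in the conductor-like model of toluene gives 24.0 kcal/mol; the two lie 0.5 kcal/mol apart, inside the margin; with nothing added the gap would be 1.6 kcal/mol; a step past the span's end nearer the median may still be inside the margin, which goes by the longer side. B3LYP-D3(BJ)/def2-SVP puts this step's gas-phase barrier too low: on the same geometries ωB97M-V/def2-TZVP gives 30.1 kcal/mol.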